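`CC(C)(C)[C:7]1=[CH:8][CH:2]=[CH:4][C:6](C)(C)[S:9]1`

Two methyl groups sit on C6, the saturated ring carbon bonded to S9, and a tert-butyl group sits on C7, the other ring neighbour of S9. The reactant is a six-membered ring of one sulfur and five carbons, with two double bonds in it. The reaction as drawn is `CC(C)(C)[C:7]1=[CH:8][CH:2]=[CH:4][C:6](C)(C)[S:9]1>>CC(C)(C)[C:7](/[CH:8]=[CH:2]\[CH:4]=[C:6](C)C)=[S:9]`. As drawn, from left to right, this step is a six-electron ring opening of a 2H-thiopyran, in which the bond from sulfur to the saturated ring carbon breaks, to an open-chain thiocarbonyl compound with a cis middle double bond.

One bond breaks, S9-C6. Setting the two drawings side by side, S9-C7 rises to a double bond, C6-C4 and C2-C8 each rise to a double bond, and C4-C2 and C8-C7 each drop to a single bond. In the open form C7 bears the tert-butyl group and the thiocarbonyl sulfur, and C6 keeps its two methyl groups.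

From the structures, one would expect a single transition state with no intermediate, and the forecaster expected one stage. The forecaster reasoned that the new thiocarbonyl π bond would be weak compared with the carbon-sulfur single bond given up. It expected the open thioketone to lie above the closed ring, and it expected a late transition state. The forecaster thought that the two methyl groups on C6 and the tert-butyl group on C7 would favour the open form. It reasoned that the weak thiocarbonyl and the stretching of a reasonably strong single bond would push the barrier up. It judged that these influences would have to be balanced in one estimate of the barrier.

The account now turns to the calculation, taken from the reactant end. Unless something else is named, an energy here is an electronic energy at B3LYP-D3(BJ)/def2-SVP in the gas phase and a barrier is counted from the minimum at the reactant end of the path. By bond order is meant the Wiberg bond order in the IAO basis, by charge the IAO charge. The overall shape of the path comes first. The blind forecast that the path would run in one stage holds: the path runs in one stage.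

S9-C6 is the one bond that breaks, and the account follows it. At which point of the stretch does S9-C6 reach the middle of its change? S9-C6 is half changed at 55% of the stretch of the path in which the bonds change. Where does the transition state lie? The transition state lies at 70% of that stretch. The bond to watch there is S9-C6 once more. The point at 70% of the stretch of the path in which the bonds change has an electronic energy at B3LYP-D3(BJ)/def2-SVP in the gas phase of 25.8 kcal/mol above the minimum at the reactant end of the path, with 2.62 Å for S9-C6 (bond order 0.28). The blind forecast that the transition state would be late holds: judged by how far the bond change has come at the transition state, 72% (under 40% early, over 60% late), the transition state is late; the per cent of the stretch says where it lies on the way, which is another measure.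

For the height of the climb, the calculation offers a barrier that comes to 33.8 kcal/mol in electronic energy above the minimum at the reactant end of the path at ωB97M-V/def2-TZVP//B3LYP-D3(BJ)/def2-SVP in the gas phase. Beside it stands a barrier that comes to 25.8 kcal/mol in electronic energy above the minimum at the reactant end of the path at B3LYP-D3(BJ)/def2-SVP in the gas phase. The blind forecast of 27.0 kcal/mol for the barrier in electronic energy above the minimum at the reactant end of the path at B3LYP-D3(BJ)/def2-SVP in the gas phase turned out 1.2 kcal/mol too high, which counts as a hit.

On the far side of the transition state, S9-C6 remains in view. The point at 97% of the stretch of the path in which the bonds change has an electronic energy at B3LYP-D3(BJ)/def2-SVP in the gas phase of 24.0 kcal/mol above the minimum at the reactant end of the path, with 2.86 Å for S9-C6 (bond order 0.09). At 97% of that stretch the path is not yet at its end: the energy there lies 5.3 kcal/mol above the minimum at the product end of the path. The step carries an 18.7 kcal/mol reaction energy in electronic energy between the minima at the two ends of the path at B3LYP-D3(BJ)/def2-SVP in the gas phase.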